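In `CO[c:9]1o[cH:2][cH:8][cH:3]1.CCOC[CH:6]=[O:4]>>CCOC[C@H:6]1[C@@H:2]2O[C@@:9](OC)([CH:3]=[CH:8]2)[O:4]1`, two bonds have to be made: C2-C6 and C9-O4. C2 and C9 are the two ring carbons of the furan that flank the ring oxygen; C9 carries the methoxy group and C2 a hydrogen. C6 and O4 are the carbon and the oxygen of the aldehyde group, and C6 also bears the ethoxymethyl chain. The bonding inside both molecules has to change as well. C6-O4 drops to a single bond. C2-C8 drops to a single bond, C3-C9 drops to a single bond, and C8-C3 rises to a double bond. As drawn, from left to right, this step is a hetero-Diels-Alder reaction of a diene with a heterodienophile. The drawn product is bicyclic: the furan oxygen bridges C2 and C9, C6 and O4 form a second bridge between the same two atoms, and C8 and C3 a third. C9 ends up bonded to three oxygen atoms.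

At the saddle point the reacting atoms form a ring of six atoms, and the transition state is endo. That saddle point and the minima on both sides were optimised at B3LYP-D3(BJ)/def2-SVP; every other level named below is a single point on those geometries. How high does the saddle point lie, and how far does that number differ from level to level? Where does the product lie relative to the two starting molecules? What follows is electronic energy at B3LYP-D3(BJ)/def2-SVP in the gas phase, with each barrier counted from the separated molecules, wherever nothing else is named.

The shifts come before the barriers themselves. With B3LYP-D3(BJ)/def2-SVP as the reference, ωB97M-V/def2-TZVP//B3LYP-D3(BJ)/def2-SVP gives a barrier, counted from the separated molecules, that is 2.8 kcal/mol higher, in electronic energy in the gas phase. Next, with B3LYP-D3(BJ)/def2-SVP as the reference, ωB97X-D/def2-SVP//B3LYP-D3(BJ)/def2-SVP gives a barrier, counted from the separated molecules, that is 1.9 kcal/mol higher, in electronic energy in the gas phase. Now the barriers themselves. With the saddle point and the minima on both sides kept as optimised at B3LYP-D3(BJ)/def2-SVP, the barrier in electronic energy above the separated molecules in the gas phase comes to 9.3 kcal/mol at B3LYP-D3(BJ)/def2-SVP, 12.1 kcal/mol at ωB97M-V/def2-TZVP and 11.2 kcal/mol at ωB97X-D/def2-SVP.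

The other end of the path is the bicyclic product. For this product the calculation arrives at a -4.1 kcal/mol reaction energy at B3LYP-D3(BJ)/def2-SVP in the gas phase, in electronic energy, between the separate, relaxed molecules of the two sides. Single points on those minima give a -8.0 kcal/mol reaction energy at ωB97M-V/def2-TZVP//B3LYP-D3(BJ)/def2-SVP in the gas phase, in electronic energy, between the separate, relaxed molecules of the two sides. The remaining single point gives a -7.9 kcal/mol reaction energy at ωB97X-D/def2-SVP//B3LYP-D3(BJ)/def2-SVP in the gas phase, in electronic energy, between the separate, relaxed molecules of the two sides.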